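`C/[N:4]=[N+:1](\C)[N-:7]c1c(F)c(F)c(F)c(F)c1F.Cl[C:2]#[CH:3]>>C[N:4]1[N:1](C)[N:7](c2c(F)c(F)c(F)c(F)c2F)[C:2](Cl)=[CH:3]1`

`C/[N:4]=[N+:1](\C)[N-:7]c1ccc(Br)cc1.Cl[C:2]#[CH:3]>>C[N:4]1[N:1](C)[N:7](c2ccc(Br)cc2)[C:2](Cl)=[CH:3]1`

Each of the two reactions drawn here, read from left to right, is a 1,3-dipolar cycloaddition of an azimine to an alkyne.

The alkyne partner is common to the pentafluorophenyl member and the 4-bromophenyl member: a carbon-carbon triple bond with chlorine on C2 and hydrogen on C3. The azimine frame is common as well. In each member it is a chain of three nitrogen atoms, N4, N1 and N7. N4 carries a methyl group and is drawn with a double bond to N1; N1 carries a second methyl group and the formal positive charge; N7 carries the formal negative charge and an aryl ring. The bond changes are the same in both members. Two bonds form, N4-C3 and N7-C2, joining the ends of the nitrogen chain to the two alkyne carbons. N4-N1 drops to a single bond, and C3-C2 is drawn as a double bond in the product. The one group that is changed is the aryl ring on N7, an atom that is itself one end of a new bond. In the pentafluorophenyl member, fluorine occupies all five free ring positions; in the 4-bromophenyl member, a bromine stands opposite the ring carbon attached to N7, and the other four positions hold hydrogen. Each product is an uncharged five-membered ring of N4, N1, N7, C2 and C3, with the methyl groups on N4 and N1, the aryl ring on N7, chlorine on C2 and hydrogen on C3.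

Two barriers that lie 1.0 kcal/mol or less apart count as too close to call; the numbers compared are electronic energies in the gas phase; the energies at both levels rest on the geometries optimised at B3LYP-D3(BJ)/def2-SVP; a barrier means, for both members, the height above the separated molecules.

The pentafluorophenyl member comes to a barrier of 12.5 kcal/mol at B3LYP-D3(BJ)/def2-SVP, the 4-bromophenyl member to one of 11.8 kcal/mol: the two lie 0.7 kcal/mol apart, too close to call.

At ωB97M-V/def2-TZVP the barrier is 19.3 kcal/mol for the pentafluorophenyl member and 15.8 kcal/mol for the 4-bromophenyl member: the two lie 3.5 kcal/mol apart, and the 4-bromophenyl member has the lower barrier.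

The barriers move by +6.8 kcal/mol for the pentafluorophenyl member and by +4.0 kcal/mol for the 4-bromophenyl member between B3LYP-D3(BJ)/def2-SVP and ωB97M-V/def2-TZVP; the gap, the 4-bromophenyl member's barrier less the pentafluorophenyl member's, goes from -0.7 kcal/mol to -3.5 kcal/mol: a move of 2.8 kcal/mol.

With 354 pairs of 297 reactions of this class counted, by size, the median move is 6.0 kcal/mol for a barrier and 0.5 kcal/mol for a gap, and eight gaps of ten move by 1.6 kcal/mol or less; of the 213 pairs whose gap is called at B3LYP-D3(BJ)/def2-SVP, the order at ωB97M-V/def2-TZVP is the same in 187, the reverse in 1 and too close to call in 25; this pair is one of those counted.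

Turning to a further pair of the class, take the gap at B3LYP-D3(BJ)/def2-SVP as the estimate of the gap at ωB97M-V/def2-TZVP, usually to within 1.6 kcal/mol; a single barrier is another matter: its median move, 6.0 kcal/mol, is at least twice the gap's, 0.5 kcal/mol; what is counted is what the change of level does to a pair's gap, not the error of either level.

This pair's gap moves by 2.8 kcal/mol, beyond the allowance of 1.6 kcal/mol; at B3LYP-D3(BJ)/def2-SVP the two are too close to call; at ωB97M-V/def2-TZVP the 4-bromophenyl member has the lower barrier.

How often such an estimate holds was counted on some computed cases of the class; for further cases it may hold less often.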